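In `N#C[C:9]#[N+:8][O-:5]` a cyano group sits on C9, and C9 is bonded to N8, which carries O5. The three atoms C9, N8 and O5 make up the reacting chain of this molecule, with a carbon at one terminus, an oxygen at the other, a formal positive charge on the nitrogen between them and a formal negative charge on the oxygen. In `[CH2:2]=[C:4](C=O)CC` the double bond joins C4 to C2. C4 carries both an ethyl group and a formyl group, and C2 is a bare methylene end.

Which atom meets which? Two pairings are open, and each closes a five-membered ring. On the substituted carbon at carbon path, C9 bonds to C4 and O5 bonds to C2: `N#C[C:9]#[N+:8][O-:5].CC[C:4](C=O)=[CH2:2]>>CC[C@@:4]1(C=O)[C:9](C#N)=[N:8][O:5][CH2:2]1`. On the substituted carbon at oxygen path, C9 bonds to C2 and O5 bonds to C4: `N#C[C:9]#[N+:8][O-:5].CC[C:4](C=O)=[CH2:2]>>CC[C@:4]1(C=O)[O:5][N:8]=[C:9](C#N)[CH2:2]1`. In `CC[C@:4]1(C=O)[CH2:2][O:5][N:8]=[C:9]1C#N` the ring carbon C4 is bonded to C9, and in `CC[C@@:4]1(C=O)[CH2:2][C:9](C#N)=[N:8][O:5]1` it is bonded to O5.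

What might one look for in the structures alone? The forecaster reasoned that the cyano group would make C9 strongly electron-poor. It thought that the formyl group would pull density out of the double bond. The forecaster judged that electronics would give only a weak push either way. The forecaster reasoned that on the substituted carbon at carbon path two substituted centres would meet at C9-C4. It reasoned that on the other path C4 would meet the small oxygen O5, and that C9 would bond to the open methylene C2. The forecaster expected that the substituted carbon at oxygen path would have the lower barrier, and it guessed a size for the gap.

Energies are given in electronic energy at ωB97M-V/def2-TZVP//B3LYP-D3(BJ)/def2-SVP in the gas phase, unless something else is named, and a barrier is counted from the separated molecules. As to the order of the two barriers, the blind forecast that the substituted carbon at oxygen path would have the lower barrier holds: the barrier in electronic energy above the separated molecules at ωB97M-V/def2-TZVP//B3LYP-D3(BJ)/def2-SVP in the gas phase on the substituted carbon at oxygen path, 12.5 kcal/mol, is lower than that on the substituted carbon at carbon path, 16.0 kcal/mol. The blind forecast of 2.0 kcal/mol for the gap by which the substituted carbon at oxygen path would lie below the other, both barriers taken in electronic energy above the separated molecules at ωB97M-V/def2-TZVP//B3LYP-D3(BJ)/def2-SVP in the gas phase, came out 1.5 kcal/mol too small, which counts as a hit.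

By bond order is meant the Wiberg bond order in the IAO basis, at B3LYP-D3(BJ)/def2-SVP. With that measure in hand, how far have the new bonds come at each transition state? In both transition states the formyl group is s-cis to the reacting C4-C2 double bond, and in each the reacting atoms form a ring of five atoms.

Take the path that joins C9 to C4 and O5 to C2. C9-C4 stands at 26% of its change in bond order at the transition state of the substituted carbon at carbon path, and O5-C2 stands at 28% of its change in bond order. At the transition state of the substituted carbon at carbon path, O5-C2 and C9-C4 are about equally far along.

Now the path that joins C9 to C2 and O5 to C4. C9-C2 stands at 28% of its change in bond order at the transition state of the substituted carbon at oxygen path, and O5-C4 stands at 16% of its change in bond order.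

What is the verdict on the pair? The substituted carbon at oxygen path is favoured over the substituted carbon at carbon path, of the paths computed. For the size of the gap, the barrier in electronic energy above the separated molecules at ωB97M-V/def2-TZVP//B3LYP-D3(BJ)/def2-SVP in the gas phase of the substituted carbon at oxygen path lies 3.5 kcal/mol below that of the substituted carbon at carbon path.

What sets the two transition states apart? Two measures can be laid side by side. One is the average progress of the forming bonds: the mean share of their change in bond order that the two forming bonds have made at the transition state of the substituted carbon at carbon path, 27%, and that at the transition state of the substituted carbon at oxygen path, 22%, are about the same. The other sets the two forming bonds of each path against each other: the synchronicity at the transition state of the substituted carbon at carbon path, 0.97, is larger than that at the transition state of the substituted carbon at oxygen path, 0.71. On the place along the reaction path, the transition state is early in both paths.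

Next come the two products, each set against the starting molecules: the reaction energy in electronic energy between the separate, relaxed molecules of the two sides at ωB97M-V/def2-TZVP//B3LYP-D3(BJ)/def2-SVP in the gas phase on the substituted carbon at oxygen path, -50.2 kcal/mol, is lower than that on the substituted carbon at carbon path, -46.1 kcal/mol. Last stands a second pair of barriers: the barrier in electronic energy above the separated molecules at B3LYP-D3(BJ)/def2-SVP in the gas phase on the substituted carbon at carbon path, 12.7 kcal/mol, is higher than that on the substituted carbon at oxygen path, 8.8 kcal/mol.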